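We begin with the groups as drawn, before anything moves. In `CO[c:9]1[cH:7][cH:5]o[cH:3]1` a methoxy group sits on C9, and the ring neighbour of C9 on one side is C3. The ring oxygen stands between C3 and C5, so both of those carbons are next to it, and each carries one hydrogen. In `Fc1ccc(C[CH:2]=[O:6])cc1` the carbonyl carbon C2 carries a hydrogen and a benzyl group with fluorine on its ring, and O6 is the carbonyl oxygen. We write the whole step as `CO[c:9]1[cH:7][cH:5]o[cH:3]1.Fc1ccc(C[CH:2]=[O:6])cc1>>CO[C:9]1=[CH:7][C@H:5]2O[C@@H:3]1[O:6][C@@H:2]2Cc1ccc(F)cc1`.

The step drawn here, read from left to right, is a hetero-Diels-Alder reaction of a diene with a heterodienophile.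

Two bonds form, C5-C2 and C3-O6. C7-C9 rises to a double bond. C5-C7 drops to a single bond, C9-C3 drops to a single bond, and C2-O6 drops to a single bond. The reacting atoms form a ring of six atoms at the transition state, and the shape is exo.

How high should the climb be? The forecaster reasoned that donation from the methoxy group would lower the barrier a bit and that the reluctant carbonyl would raise it. For the overall energy, the forecaster reasoned that the step would trade the furan ring and a strong carbonyl double bond for one new carbon-carbon and one new carbon-oxygen bond. It expected the product to lie below the two partners with some help from its acetal and enol ether groups.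

Now we fix our terms: what follows is electronic energy at ωB97M-V/def2-TZVP on geometries from B3LYP-D3(BJ)/def2-SVP in the gas phase, with each barrier counted from the separated molecules, wherever nothing else is named. The calculation finds a 24.4 kcal/mol barrier at ωB97M-V/def2-TZVP//B3LYP-D3(BJ)/def2-SVP in the gas phase, in electronic energy, above the separated molecules. The blind forecast of 24.0 kcal/mol for the barrier in electronic energy above the separated molecules at ωB97M-V/def2-TZVP//B3LYP-D3(BJ)/def2-SVP in the gas phase proved 0.4 kcal/mol too low, which counts as a hit.

We can also start the count at the minimum where the two partners sit together. That zero gives a 30.3 kcal/mol barrier at ωB97M-V/def2-TZVP//B3LYP-D3(BJ)/def2-SVP in the gas phase, in electronic energy, above the complex of the two partners. How far apart do the two zeros lie? Counted from the complex of the two partners the barrier in electronic energy at B3LYP-D3(BJ)/def2-SVP in the gas phase is 8.8 kcal/mol higher than counted from the separated molecules. The depth of the complex is no sharp number here: in a double-zeta basis close partners borrow each other's basis functions, and that lowers both the complex and the transition state by a few kcal/mol against the separated molecules.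

Next we keep the structures fixed and vary only the method. One set of structures, the saddle point and the minima on both sides as optimised at B3LYP-D3(BJ)/def2-SVP, gives a barrier in electronic energy above the separated molecules in the gas phase of 21.4 kcal/mol at B3LYP-D3(BJ)/def2-SVP, 21.8 kcal/mol at M06-2X/6-31G(d), 26.1 kcal/mol at M06-2X/def2-TZVP, 25.2 kcal/mol at ωB97X-D/6-311+G(d,p) and 24.4 kcal/mol at ωB97M-V/def2-TZVP. Taking the first of those values as our reference, going from B3LYP-D3(BJ)/def2-SVP to M06-2X/6-31G(d)//B3LYP-D3(BJ)/def2-SVP, in electronic energy in the gas phase, moves the barrier, counted from the separated molecules, by 0.4 kcal/mol: the two values count as about the same. On the same board, going from B3LYP-D3(BJ)/def2-SVP to M06-2X/def2-TZVP//B3LYP-D3(BJ)/def2-SVP, in electronic energy in the gas phase, raises the barrier, counted from the separated molecules, by 4.7 kcal/mol. Our last comparison is this one: going from B3LYP-D3(BJ)/def2-SVP to ωB97X-D/6-311+G(d,p)//B3LYP-D3(BJ)/def2-SVP, in electronic energy in the gas phase, raises the barrier, counted from the separated molecules, by 3.8 kcal/mol.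

Where does the step lead? The path ends with a reaction energy of 5.4 kcal/mol at ωB97M-V/def2-TZVP//B3LYP-D3(BJ)/def2-SVP in the gas phase, in electronic energy, between the minima at the two ends of the path. The geometry's own method gives a reaction energy of 11.8 kcal/mol at B3LYP-D3(BJ)/def2-SVP in the gas phase, in electronic energy, between the minima at the two ends of the path. The calculation also has a reaction energy of -5.6 kcal/mol at ωB97M-V/def2-TZVP//B3LYP-D3(BJ)/def2-SVP in the gas phase, in electronic energy, between the separate, relaxed molecules of the two sides. The blind forecast of -7.0 kcal/mol for the reaction energy in electronic energy between the separate, relaxed molecules of the two sides at ωB97M-V/def2-TZVP//B3LYP-D3(BJ)/def2-SVP in the gas phase proved 1.4 kcal/mol too low, which counts as a hit.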